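Let us start with what stands on the board. The reactant is `Fc1ccc(/[CH:2]=[CH:5]/[CH2:6][O:9][CH:4]=[CH2:3])cc1`, and the product is `Fc1ccc([C@@H:2]([CH2:3][CH:4]=[O:9])[CH:5]=[CH2:6])cc1`. C2 carries the para-fluorophenyl ring and is double-bonded to C5. C5 is joined to the methylene carbon C6, and C6 hangs on the ether oxygen O9. On the other side of O9 sits a vinyl group, C4 and then the unsubstituted end carbon C3. Written in a row, the reacting atoms are C3, C4, O9, C6, C5 and C2.

Comparing the two drawings, we see what must happen. C3-C2 forms. O9-C6 breaks. C4-O9 rises to a double bond and becomes the aldehyde group, and C6-C5 rises to a double bond and becomes the new vinyl group. C3-C4 drops to a single bond, and C5-C2 drops to a single bond. At the transition state the six reacting atoms form a ring, and the shape we follow is the chair.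

Before we look at any number, here is what a forecaster made of the structures alone. The forecaster reasoned that the aryl ring on C2 should steady both the starting alkene and the saddle point, so that its net effect on the barrier should be slight. It reasoned that the unsubstituted end C3 should add no further cost. The barrier was therefore expected to lie close to that of the parent ether without the aryl ring. The forecaster thought that turning an enol ether into a carbonyl group would release much energy, and it expected an early transition state on that ground. The forecaster argued that the oxygen would be steadied as the carbonyl group develops, and that the aryl ring would spread out whatever charge gathers on the allyl part. The cleavage at oxygen was thus expected to run ahead of the carbon-carbon bond making. All of this was expected to pass through a single saddle point.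

Now we walk along the path. Two conventions, each said once: what follows is electronic energy at B3LYP-D3(BJ)/def2-SVP in the gas phase wherever nothing else is named, with each barrier counted from the minimum at the reactant end of the path, and bond orders are Wiberg bond orders in the IAO basis.

We look at the two ends of the six-atom chain and at the ether link near the reactant end: 4% into the stretch of the path in which the bonds change, the electronic energy at B3LYP-D3(BJ)/def2-SVP in the gas phase stands at 12.6 kcal/mol above the minimum at the reactant end of the path; C3-C2 is 2.67 Å long (bond order 0.05), O9-C6 is 1.52 Å long (0.85).

What does the top of the climb look like? At the summit we find a barrier in electronic energy above the minimum at the reactant end of the path at B3LYP-D3(BJ)/def2-SVP in the gas phase that comes to 26.1 kcal/mol. Beside it we write a barrier in electronic energy above the minimum at the reactant end of the path at ωB97M-V/def2-TZVP//B3LYP-D3(BJ)/def2-SVP in the gas phase that comes to 31.8 kcal/mol. On the height, the blind forecast of 28.0 kcal/mol for the barrier in electronic energy above the minimum at the reactant end of the path at B3LYP-D3(BJ)/def2-SVP in the gas phase was 1.9 kcal/mol too high, which counts as a hit.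

Where along the bond changes does this summit stand? The blind forecast that the transition state would be early does not hold: judged by how far the bond changes have come, the transition state is central.

Next we ask about the two sigma bonds. As to their sequence, the forecast that O9-C6 would change before C3-C2 along the path holds: along the path O9-C6 changes before C3-C2.

How many stages does the path have? The forecast that the path would run in one stage holds: the path runs in one stage.

Finally we go to the product end and look at the same two distances once again: 96% into the stretch of the path in which the bonds change, the electronic energy at B3LYP-D3(BJ)/def2-SVP in the gas phase stands at 0.8 kcal/mol above the minimum at the reactant end of the path; C3-C2 is 1.68 Å long (bond order 0.88), O9-C6 is 2.48 Å long (0.03).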